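A: Start with the reactant as drawn, `CO[C:1](=O)[C@:3]1(C)[CH:2]=[CH:4][CH:8]=[C:7]1Br`. C3 is the saturated ring carbon, and it bears a methyl group and the ester group, which is joined through its carbon C1.

B: And the neighbours in the five-membered ring?

A: C2 sits on one side of C3 and bears a hydrogen. C7 sits on the other side and bears a bromine. C4 and C8 complete the ring, each with a hydrogen. As drawn, C2 is double-bonded to C4, and C7 to C8.

B: What moves?

A: The ester group moves, and the methyl group stays on C3. There are two termini for it. The shift away from the group runs to C2: `CO[C:1](=O)[C@:3]1(C)[CH:2]=[CH:4][CH:8]=[C:7]1Br>>CO[C:1](=O)[C@H:2]1[C:3](C)=[C:7](Br)[CH:8]=[CH:4]1`.

B: Which bonds change there?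

A: C1-C3 breaks and C1-C2 forms. C3-C7 and C4-C8 rise to double bonds, while C2-C4 and C8-C7 drop to single bonds. The bromine stays on a double bond in that product.

B: And the rival?

A: The shift onto the substituted carbon runs to C7: `CO[C:1](=O)[C@:3]1(C)[CH:2]=[CH:4][CH:8]=[C:7]1Br>>CO[C:1](=O)[C@:7]1(Br)[C:3](C)=[CH:2][CH:4]=[CH:8]1`. Here C1-C3 breaks as well, but C1-C7 forms. C3-C2 and C8-C4 rise to double bonds, while C7-C8 and C4-C2 drop to single bonds. C7 ends up carrying both the bromine and the ester group.

B: What would one expect from the structures alone?

A: The forecaster reasoned that the ester group would have to approach a carbon already bearing a large bromine at C7. It thought that this path would also take C7 out of the diene and lose the interaction of the bromine lone pairs with it. The path to C2 should meet only a hydrogen at the terminus and should keep the bromine on a double bond throughout. The forecaster assumed that neither path would have an electronic acceleration to override these effects. The forecaster expected that the path to C2 would have the lower barrier, and it guessed a size for the gap.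

B: So, the barriers?

A: For the barriers, unless something else is named, an energy here is an electronic energy at ωB97M-V/def2-TZVP on geometries from B3LYP-D3(BJ)/def2-SVP in the gas phase, and a barrier is counted from the reactant at its lowest located minimum. The blind forecast that the shift away from the group path would have the lower barrier holds: the barrier in electronic energy above the reactant at its lowest located minimum at ωB97M-V/def2-TZVP//B3LYP-D3(BJ)/def2-SVP in the gas phase on the shift away from the group path, 31.2 kcal/mol, is lower than that on the shift onto the substituted carbon path, 35.8 kcal/mol.

B: And the size of the gap?

A: The blind forecast of 3.5 kcal/mol for the gap by which the shift away from the group path would lie below the other, both barriers taken in electronic energy above the reactant at its lowest located minimum at ωB97M-V/def2-TZVP//B3LYP-D3(BJ)/def2-SVP in the gas phase, came out 1.1 kcal/mol too small, which counts as a hit.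

B: Put that in terms of the two paths alone.

A: In the calculation, the shift away from the group path is favoured over the shift onto the substituted carbon path, of the paths computed: the barrier in electronic energy above the reactant at its lowest located minimum at ωB97M-V/def2-TZVP//B3LYP-D3(BJ)/def2-SVP in the gas phase of the shift away from the group path lies 4.6 kcal/mol below that of the shift onto the substituted carbon path.

B: How far have the changing bonds come at each saddle point?

A: By bond order is meant the Wiberg bond order in the IAO basis, by charge the IAO charge, at B3LYP-D3(BJ)/def2-SVP. On the path to C2, C1-C2 has covered 46% of the way to its product bond order at the transition state of the shift away from the group path, and C1-C3 has covered 53% of the way to its product bond order. On the path to C7, C1-C7 has covered 42% of the way to its product bond order at the transition state of the shift onto the substituted carbon path, and C1-C3 has covered 58% of the way to its product bond order. Overall, the transition state is central in both paths.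

B: What about the charges on the atoms of the moving bond?

A: The two paths are about the same in the charge on C1 and the charge on C3, all at the transition state.

B: And on the two carbons that receive C1?

A: At the two saddle points the receiving carbons show C2 with a charge of -0.15 e at the transition state of the shift away from the group path, beside C7 with a charge of -0.08 e at the transition state of the shift onto the substituted carbon path.

B: Now the two products.

A: For the products, the reaction energy in electronic energy between the separate, relaxed molecules of the two sides at ωB97M-V/def2-TZVP//B3LYP-D3(BJ)/def2-SVP in the gas phase on the shift onto the substituted carbon path, 0.8 kcal/mol, is higher than that on the shift away from the group path, -2.6 kcal/mol.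

B: And the barriers at the level of the geometries?

A: The barrier in electronic energy above the reactant at its lowest located minimum at B3LYP-D3(BJ)/def2-SVP in the gas phase on the shift away from the group path, 29.2 kcal/mol, is lower than that on the shift onto the substituted carbon path, 33.2 kcal/mol.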